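For the step `Fc1ccc(-c2ccccc2[C:1]2=[CH:7][C:8](=[O:2])[C:5](=[O:6])[O:3]2)cc1>>Fc1ccc(-c2ccccc2[C:1]([CH:7]=[C:8]=[O:2])=[O:3])cc1.[C-:5]#[O+:6]`, what are the barrier, the lengths of the two breaking bonds at the transition state and the position of that transition state on the path?

The forecaster could see the structures, the bonds that change, the level and the medium, and it could see no number of the calculation. The step drawn here, read from left to right, is a loss of carbon monoxide from a furan-2,3-dione to an alpha-oxoketene.

Read from the drawing, the reactant holds a five-membered ring of C1, C7, C8, C5 and O3. C1 carries the aryl group with its fluorophenyl ring, and the fluorine sits on that outer ring. C1 and C7 are joined by a double bond. C8 carries O2 as a carbonyl oxygen and C5 carries O6 in the same way, so the two carbonyl groups stand side by side in the ring. O3 links C5 to C1 and closes the ring. Two bonds break, O3-C5 and C5-C8, and these are the two ring bonds of C5. C5 and O6 leave as carbon monoxide, and C5-O6 rises to a triple bond. In the open chain that remains, O3-C1 rises to a double bond, C7-C1 drops to a single bond and C8-C7 rises to a double bond. C1 is then a ketone carbon, and C7, C8 and O2 make up the ketene end.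

The forecaster reasoned that the products should lie well below the reactant. It thought that losing a small and very stable molecule should supply that driving force, and it thought that the long conjugated chain of the product should add to it. It concluded that the transition state should be central. The forecaster argued that the lone pairs of O3 should push electron density toward C5. It expected O3-C5 to stretch the more of the two bonds, and it expected C5-C8 to keep partial bonding. The forecaster reasoned that this loss of carbon monoxide should go on gentle heating, and it judged the barrier from that.

The height of the climb comes first. What follows is free energy (harmonic, 1 M) at B3LYP-D3(BJ)/def2-TZVP on geometries from B3LYP-D3(BJ)/def2-SVP in the gas phase wherever nothing else is named, with each barrier counted from the reactant at its lowest located minimum. The saddle point of this step has a single imaginary frequency of 285i cm-1. The calculation gives a 21.1 kcal/mol barrier in free energy (harmonic, 1 M) above the reactant at its lowest located minimum at B3LYP-D3(BJ)/def2-TZVP//B3LYP-D3(BJ)/def2-SVP in the gas phase. The blind forecast of 27.0 kcal/mol for the barrier in free energy (harmonic, 1 M) above the reactant at its lowest located minimum at B3LYP-D3(BJ)/def2-TZVP//B3LYP-D3(BJ)/def2-SVP in the gas phase came out 5.9 kcal/mol too high. The step as drawn comes with a 1.1 kcal/mol reaction energy in free energy (harmonic, 1 M) between the separate, relaxed molecules of the two sides at B3LYP-D3(BJ)/def2-TZVP//B3LYP-D3(BJ)/def2-SVP in the gas phase. At this level the products lie higher than the forecaster expected, not well below the reactant.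

Now the two ring bonds of C5, each in turn. The optimised reactant has O3-C5 measuring 1.39 Å at the reactant end of the path, and the saddle point has O3-C5 measuring 2.06 Å at the transition state. The forecast of 2.00 Å for O3-C5 came out 0.06 Å too short, which counts as a hit. The other ring bond starts from C5-C8 measuring 1.56 Å at the reactant end of the path and reaches C5-C8 measuring 2.06 Å at the transition state. The forecast of 1.85 Å for C5-C8 came out 0.21 Å too short.

The next question is how much of each bond remains, and charges are IAO charges and bond orders are Wiberg bond orders in the IAO basis, at B3LYP-D3(BJ)/def2-SVP. O3-C5 is further along than C5-C8 at the transition state because the bond order of C5-C8 at the transition state, 0.37, is larger than that of O3-C5, 0.26. In the open chain the calculation has an O3-C1 bond order of 1.55 at the transition state, a C7-C1 bond order of 1.21 and a C8-C7 bond order of 1.44. The departing carbon monoxide and the ketene end show a C5-O6 bond order of 2.38 and an O2-C8 bond order of 1.94.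

The charges on the two carbons come next, with 0.47 e on C5 at the reactant end of the path and 0.29 e on C8. Then stand 0.27 e on C5 at the transition state and 0.42 e on C8.

What does the motion over the saddle point look like? Along the path the bonds change in one stage. Of the stretching of the two breaking bonds in the imaginary mode, C5-C8 makes up 65%.

How far have the two breaking bonds come? O3-C5 stands at 74% of its change in bond order at the transition state, and C5-C8 stands at 58% of its change in bond order. The two breaking bonds have made 66% of their change in bond order on average. The blind forecast that the transition state would be central does not hold: the saddle point is late.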